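Drawn structures first: `c1cc(cc2c1C[C@@H](CC2)[C@H]1C([C@](CC1)(O)[C:7]#[CH:3])(C)C)O.Fc1ccc(cc1)C[N:4]=[N+:1]=[N-:8]>>c1c(F)ccc(C[n:4]2[n:1][n:8][c:7]([C@@]3(CC[C@@H]([C@H]4Cc5c(cc(cc5)O)CC4)C3(C)C)O)[cH:3]2)c1`. The left molecule is the substrate. It has a five-membered carbocycle in which a gem-dimethyl carbon stands next to a ring carbon bearing a hydroxyl group and the alkyne. The same ring also bears a fused bicyclic group with a phenolic hydroxyl. C7 is the alkyne carbon attached to that ring, and C3 is the terminal alkyne carbon with its hydrogen. The right molecule is the fluorobenzyl azide: N4 bears the benzylic methylene, N1 is the central nitrogen and N8 is the terminal one. On the product side, C3-N4 and C7-N8 are new bonds, and C3, C7, N8, N1 and N4 make up a triazole.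

In kind, the step is a cycloaddition of an azide to a terminal alkyne that gives the 1,4-triazole.

The forecaster was shown the structures, the changing bonds, the method and what was asked, and no number. The forecaster reasoned that the main cost would be distorting the two partners, with the azide bending from linearity and the alkyne bending at both carbons. The forecaster judged that neither partner was strongly activated. The carbinol oxygen should be only mildly electron-withdrawing, and the methylene spacer should keep the fluorobenzyl group electronically remote from the azide. The barrier should therefore sit close to that of simple alkyl azides with simple alkynes. Contact between the two large fragments and a weak attraction between the hydroxyl group and the azide nitrogens should lower it slightly. The crowd of groups is left aside here except for one point: the forecaster expected the carbinol centre beside the gem-dimethyl carbon to hinder approach at C7 and offset part of that gain. For the transition state, the forecaster expected C3-N4 to be the shorter bond, because N4 should carry substantial electron density and the unhindered C3 could approach it closely. The forecaster expected C7-N8 to be the longer bond, because C7 should be the hindered carbon.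

Now the energies. A neural network potential named OrbMol v2 supplied both geometries and energies. The potential approximates ωB97M-V/def2-TZVPD. A small network trained on related steps at the potential's target DFT level corrected both geometries and energies. Gas-phase electronic energy is meant, measured from the separated molecules.

For the climb to the saddle point, the computation gives an activation barrier of 13.2 kcal/mol. The blind forecast of 18.0 kcal/mol for the barrier ended up 4.8 kcal/mol too high. For the whole reaction there is a -80.8 kcal/mol reaction energy between the separate, relaxed molecules of both sides. A single starting conformer underlies the barrier.

Now the saddle point itself. GFN2-xTB provided the Wiberg bond orders and the charges. The alkyne unit shows a C3-C7 bond order of 2.58 at the saddle point. The azide unit has an N4-N1 bond order of 1.48 and an N1-N8 bond order of 2.05. The substrate has given up electron density at the transition state, and the fluorobenzyl azide has taken up electron density at the saddle point.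

The new bonds remain. For reference, the triazole carries a C3-N4 length of 1.35 Å at the product end of the path and C7-N8 measuring 1.36 Å at the end of the path. Next comes C3-N4 measuring 2.15 Å at the saddle point, with a C3-N4 bond order of 0.24. The guess of 2.02 Å for C3-N4 lay 0.13 Å too short. Then comes C7-N8 measuring 2.17 Å in the transition structure, with a C7-N8 bond order of 0.26. The forecast of 2.24 Å for C7-N8 lay 0.07 Å too long. The drawing leaves out a hydrogen bond from a hydroxyl hydrogen to N8, present at all three points.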